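`CC(C)OC(=O)[N:8]=[S@:6](C)[CH2:1][CH3:5]`

Take the reactant and read off what sits around the reacting atoms. You have S6 carrying a methyl group and an ethyl group, bonded through C1, and drawn with a double bond to N8. N8 bears a carbonyl carbon, and the second oxygen on that carbon holds an isopropyl group. C5 is the methyl end of the ethyl group, and H5 is one of its three hydrogens. Here is the reaction as drawn: `CC(C)OC(=O)[N:8]=[S@:6](C)[CH2:1][CH3:5]>>[CH2:5]=[CH2:1].CC(C)OC(=O)[NH:8][S:6]C`.

The step drawn here, read from left to right, is a syn elimination of a sulfilimine over five centres, the nitrogen taking the beta hydrogen, giving an alkene and a sulfenamide.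

On the left you have one molecule, the sulfilimine `[CH3:5][CH2:1][S@@:6](C)=[N:8]C(=O)OC(C)C`. On the right you have two: ethene, `[CH2:5]=[CH2:1]`, and the sulfenamide `C[S:6][NH:8]C(=O)OC(C)C`. Which bond is new? H5-N8 forms, and H5 passes from C5 to N8. Which bonds are gone? H5-C5 breaks and C1-S6 breaks. C5-C1 rises to a double bond, and C1 and C5 each carry two hydrogens in ethene. What about sulfur and nitrogen? The bond between them, drawn double on the left, is drawn single on the right. In the sulfenamide, S6 has two neighbours, the methyl carbon and N8, while N8 has three: S6, the former H5 and the carbonyl carbon.

By reaction energy is meant the difference between the separate, relaxed molecules of the two sides; the geometries come from B3LYP-D3(BJ)/def2-SVP and stay the same at both levels; the energies are electronic, in the gas phase. For this step the calculation gives a reaction energy of -11.0 kcal/mol at B3LYP/def2-SVP and of -5.6 kcal/mol at B3LYP-D3(BJ)/def2-SVP; the shift is +5.4 kcal/mol. Among the 95 steps counted for this class, shifts run from +5.5 kcal/mol to +9.0 kcal/mol in eight cases of ten, with a median of +6.2 kcal/mol; among those counted, this step lies under that span. For a further step of this class, its reaction energy at B3LYP/def2-SVP plus 6.2 kcal/mol stands for the one at B3LYP-D3(BJ)/def2-SVP, give or take 2.8 kcal/mol, as far as that span reaches from the median; it is the shift's spread that the margin measures: how near either level comes to the true value is another matter. This step by the rule: -11.0 kcal/mol plus 6.2 kcal/mol comes to -4.8 kcal/mol, against -5.6 kcal/mol at B3LYP-D3(BJ)/def2-SVP; the difference, 0.8 kcal/mol, is inside the margin; taken over unchanged, the value at B3LYP/def2-SVP would lie 5.4 kcal/mol from the one at B3LYP-D3(BJ)/def2-SVP; a step beyond the span's end nearer the median can still lie inside the margin, which is the span's longer side.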